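In `C[C:9](=[O:6])[SiH2:2]c1cccc(F)c1>>C[C:9][O:6][SiH2:2]c1cccc(F)c1`, the reacting carbon C9 carries a methyl group, a double bond to the oxygen O6 and a single bond to the silicon Si2. Si2 carries two hydrogens and an aryl group, a benzene ring with fluorine meta to the ring carbon bonded to silicon; with C9, that makes four substituents on silicon. The step drawn here, read from left to right, is a 1,2-shift of silicon from carbon to oxygen in an acylsilane. The reactant is an acetyl group bonded through C9 to this arylsilyl group, and O6 is bonded to C9 alone. Si2 and O6 are therefore both neighbours of C9, and these three atoms are the reacting atoms. Reactant and product are isomers, and each is drawn neutral, with no formal charge on any atom. Between the two sides, Si2-C9 breaks and Si2-O6 forms, so silicon exchanges a bond to carbon for a bond to oxygen. C9-O6 drops to a single bond. The methyl group remains on C9, and the two hydrogens and the aryl group remain on Si2; the ring and its fluorine carry none of the bond changes drawn. In the product, the new link is Si2-O6: O6 now bears both C9 and Si2, and Si2 has O6 in the place of C9. C9 now bears the methyl group and O6 alone, and it is drawn as a divalent carbon with two bonds and no hydrogen. Counted from the reactant at its lowest located minimum: electronic energies, gas phase, geometries from B3LYP-D3(BJ)/def2-SVP throughout. From M06-2X/def2-TZVP to ωB97M-V/def2-TZVP this step's barrier goes from 28.5 kcal/mol to 28.6 kcal/mol: by +0.1 kcal/mol. For that change the class's median is -0.2 kcal/mol over 41 steps computed alike; eight of ten lie between -0.5 kcal/mol and 0.0 kcal/mol; this step lies over the upper end of that span. A small median move, -0.2 kcal/mol: what counts on a next step of this class computed alike is the allowance, 0.3 kcal/mol around the barrier at M06-2X/def2-TZVP with the median added: it held in eight of ten or more of these steps. For this step the sum is 28.3 kcal/mol and the barrier at ωB97M-V/def2-TZVP 28.6 kcal/mol: 0.3 kcal/mol apart, within the allowance; that allowance is the span's longer side: a step can lie beyond the nearer end of the span and within the allowance; without the median added the miss is 0.1 kcal/mol; this step is one of the 41 steps counted.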